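How far along its path does the saddle point of this step lie, and how does the step stand among the others of its class?

At the reactant end of the path, before any bond has started to change, there is one molecule, `C[C:1]1=[CH:6][C@@H:8](C)[S:3](=O)(=O)[CH2:7]1`, and the whole step is drawn as `C[C:1]1=[CH:6][C@@H:8](C)[S:3](=O)(=O)[CH2:7]1>>C[C:1](/[CH:6]=[CH:8]/C)=[CH2:7].O=[S:3]=O`. The step drawn here, read from left to right, is a cheletropic loss of sulfur dioxide from a 3-sulfolene to a diene.

The reactant is built on a single five-membered ring of four carbon atoms and one sulfur atom. Going round that ring from C1, one meets C6, C8, S3 and C7, and C7 is bonded back to C1. The ring holds one carbon-carbon double bond, between C1 and C6. S3 carries two doubly bonded oxygen atoms and has C8 and C7 as its two carbon neighbours.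

The groups on these atoms are few. C1 bears a methyl group. C6 bears one hydrogen atom. C8 bears one hydrogen atom and a methyl group, and it is a stereocentre as drawn. C7 is a methylene carbon with two hydrogen atoms. So the two carbon atoms on S3 are unlike as drawn: C8 holds a methyl group itself and has C6 beside it, whereas C7 holds none and has the methyl-bearing C1 beside it.

Now the bonds. C8-S3 breaks, and C7-S3 breaks as well. S3 leaves with both its oxygen atoms as `O=S=O`, a separate molecule. The four carbon atoms of the ring stay linked as an open chain in the order C7, C1, C6, C8. Along that chain the bonding is rearranged in the same step: C8-C6 rises to a double bond, C1-C7 rises to a double bond, and C6-C1 drops to a single bond.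

The other product is therefore `C[C:1](/[CH:6]=[CH:8]/C)=[CH2:7]`. In this diene C7 is a methylene end and C8 is a methyl-bearing end, and C8 has ceased to be a stereocentre. The methyl group on C1 stays on that inner carbon, next to C7. The double bond between C6 and C8 is drawn with the E configuration.

Counted from the minimum at the reactant end of the path, the energies are electronic, at B3LYP-D3(BJ)/def2-SVP in the gas phase; how far a bond has come is measured by the share made of its change in Wiberg bond order from end to end of the path. The barrier comes to 19.8 kcal/mol, the reaction energy to +2.5 kcal/mol. The saddle point in numbers: C8-S3 2.47 Å (bond order 0.27) and C7-S3 2.12 Å (bond order 0.46). At the saddle point the two breaking bonds have come 52% of their way on the mean; its class, 408 steps computed alike, has a median of 54%, with eight of ten from 50% to 58%: this step lies inside that span. Of these steps the half with a reaction energy of +1.1 kcal/mol or under has its saddle points at a median of 54%, the other half at 55%: in this class the two halves do not part clearly; this step is of the half with the higher reaction energies. Its class beside two others computed alike, in the order of their median reaction energies; each gives that median and the median of how far the bonds have come at the saddle points: a 1,3-dipolar cycloaddition of a nitrile sulfide to an alkyne, 205 steps: -75.4 kcal/mol, 18%; a rearrangement of an isocyanide to a nitrile, 195 steps: -19.3 kcal/mol, 61%; this step's class, 408 steps: +1.1 kcal/mol, 54%. With the geometries unchanged, a better level, ωB97M-V/def2-TZVP, gives this step a barrier of 33.1 kcal/mol and a reaction energy of +15.1 kcal/mol. At ωB97M-V/def2-TZVP the median reaction energy for this step's class would be about +14 kcal/mol in place of +1.1 kcal/mol. At ωB97M-V/def2-TZVP the median reaction energy for the 1,3-dipolar cycloaddition of a nitrile sulfide to an alkyne would be about -83 kcal/mol in place of -75.4 kcal/mol.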